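`c1ccc(CS[C:2]([O:5][CH2:3][CH:1]=[CH2:6])=[S:8])cc1>>c1ccc(CS[C:2](=[O:5])[S:8][CH2:6][CH:1]=[CH2:3])cc1`

`Brc1ccc(S[C:2]([O:5][CH2:3][CH:1]=[CH2:6])=[S:8])cc1>>Brc1ccc(S[C:2](=[O:5])[S:8][CH2:6][CH:1]=[CH2:3])cc1`

As drawn, from left to right, either reaction is a [3,3] rearrangement of an O-allylic thiono compound to the S-allylic thiolo compound, drawn as one step.

The two reactants differ in a single group: the unlabelled sulfur on C2 bears a benzyl group in the benzyl member and a 4-bromophenyl group in the 4-bromophenyl member. The benzyl group is attached through its methylene carbon, and the 4-bromophenyl group through a ring carbon, with the bromine on the ring position opposite. In both reactants, C2 is double-bonded to S8 and singly bonded to O5 and to the unlabelled sulfur. O5 carries an allyl chain, in which C3 is the methylene carbon, C1 the central carbon and C6 the terminal alkene carbon. In both reactions, S8-C6 forms and O5-C3 breaks. C2-O5 rises to a double bond and S8-C2 drops to a single bond. C3-C1 rises to a double bond and C1-C6 drops to a single bond. The changed group sits outside the set of atoms that gain or lose a bond, two bonds away from C2. Each product has a carbonyl group made up of C2 and O5, with C2 bonded to two sulfur atoms. S8 bears the allyl chain through C6, and C3 is its terminal alkene carbon.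

No lower barrier is named where the two lie within 1.0 kcal/mol; the geometries come from B3LYP-D3(BJ)/def2-SVP for both levels; both members' barriers are counted from the reactant at its lowest located minimum; all barriers here are electronic energies in the gas phase.

At B3LYP-D3(BJ)/def2-SVP one finds a barrier of 22.9 kcal/mol for the benzyl member and of 26.4 kcal/mol for the 4-bromophenyl member: the benzyl member has the lower one, by 3.5 kcal/mol.

The benzyl member's barrier stands at 21.7 kcal/mol and the 4-bromophenyl member's at 24.3 kcal/mol at B3LYP-D3(BJ)/def2-TZVP: the two lie 2.6 kcal/mol apart, and the benzyl member has the lower barrier.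

With the change of level the benzyl member's barrier moves by -1.2 kcal/mol and the 4-bromophenyl member's by -2.1 kcal/mol; the gap, the 4-bromophenyl member's barrier less the benzyl member's, goes from +3.5 kcal/mol to +2.6 kcal/mol: a move of 0.9 kcal/mol.

Taking the counted pairs of the class together, 143 pairs of 121 reactions, the sizes of the moves have these medians: 1.4 kcal/mol for a barrier, 0.3 kcal/mol for a gap; for eight of ten gaps the move is 0.8 kcal/mol or less; the order that is called at B3LYP-D3(BJ)/def2-SVP, in 79 pairs, stands at B3LYP-D3(BJ)/def2-TZVP in 63, is turned round in none and is too close to call in 16; the count holds this pair too.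

With a further pair of the class in view, what the gap is at B3LYP-D3(BJ)/def2-SVP serves as the estimate at B3LYP-D3(BJ)/def2-TZVP, and 0.8 kcal/mol is what eight of ten keep within; against a gap's 0.3 kcal/mol, a barrier's own median move is 1.4 kcal/mol: twice as much or more; how true either level is lies outside these numbers.

Worked on this pair: a move of 0.9 kcal/mol, beyond the 0.8 kcal/mol that eight of ten keep; the order of the two holds, with the benzyl member the lower at B3LYP-D3(BJ)/def2-SVP as at B3LYP-D3(BJ)/def2-TZVP.

How often such an estimate holds was counted on some computed cases of the class; for further cases it may hold less often.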